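Exam question: in the elimination `CC(C)C[CH2:9][CH2:6][N+:2](C)(C)[O-:7]>>CC(C)C[CH:9]=[CH2:6].C[N:2](C)[OH:7]`, what happens to the barrier and to the transition state when the isobutyl group on C9 is exchanged for an acetamido group, as in `CC(=O)N[CH2:9][CH2:6][N+:2](C)(C)[O-:7]>>CC(=O)N[CH:9]=[CH2:6].C[N:2](C)[OH:7]`?

Both reactants, `CC(C)C[CH2:9][CH2:6][N+:2](C)(C)[O-:7]` and `CC(=O)N[CH2:9][CH2:6][N+:2](C)(C)[O-:7]`, have a positively charged N2 that bears two methyl groups and the negatively charged O7. C6 is bonded to N2 and to C9, and C9 carries H9 beside the group that varies. In the isobutyl member a methylene carbon of the chain is bonded to C9; in the acetamido member the amide nitrogen is. H9-O7 forms, while H9-C9 and C6-N2 break, and C9-C6 rises to a double bond. The change therefore sits directly on a reacting atom, one that gives up H9. Each reaction leaves an alkene, `C=CCC(C)C` or `C=CNC(C)=O`, beside `CN(C)O`.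

The forecaster reasoned that C9 would carry a partial negative charge at the transition state. It reasoned that a group able to stabilise that charge or to conjugate with the forming double bond should lower the barrier. The forecaster thought the acetamido nitrogen would do both. It expected the isobutyl group to give only weak help. The forecaster expected a contact between the amide hydrogen and O7 to stabilise the reactant and to eat into this advantage. The forecaster concluded that the acetamido member would have the lower barrier and that a gap would remain.

Barriers are counted from the reactant at its lowest located minimum; unless something else is named they are given in electronic energy, in the gas phase, at ωB97M-V/def2-TZVP//B3LYP-D3(BJ)/def2-SVP. On the direction of the change, the blind forecast that the acetamido member would have the lower barrier does not hold: the barrier in electronic energy above the reactant at its lowest located minimum at ωB97M-V/def2-TZVP//B3LYP-D3(BJ)/def2-SVP in the gas phase for the isobutyl member, 28.8 kcal/mol, is lower than that for the acetamido member, 32.9 kcal/mol. The blind forecast of 2.0 kcal/mol for the gap by which the acetamido member would lie below the other, both barriers taken in electronic energy above the reactant at its lowest located minimum at ωB97M-V/def2-TZVP//B3LYP-D3(BJ)/def2-SVP in the gas phase, came out 6.1 kcal/mol too large. From isobutyl to acetamido, the barrier in electronic energy above the reactant at its lowest located minimum at ωB97M-V/def2-TZVP//B3LYP-D3(BJ)/def2-SVP in the gas phase of the acetamido member lies 4.1 kcal/mol above that of the isobutyl member.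

Now the two transition states, bond by bond. Bond orders are Wiberg bond orders in the IAO basis, at B3LYP-D3(BJ)/def2-SVP. The group stands on C9. The bonds to ask about next are H9-C9 and H9-O7, the two that carry H9 across. The two members are about the same in the mean share of their change in bond order that the three forming and breaking bonds have made, the share of its change in bond order that H9-O7 has made, the share of its change in bond order that H9-C9 has made and the synchronicity, all at the transition state. Within each member, H9-C9 and H9-O7 are about equally far along at the transition state of the isobutyl member, and at the transition state of the acetamido member, H9-C9 and H9-O7 are about equally far along.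

There remains C6-N2, the bond that joins the carbon chain to the nitrogen. The share of its change in bond order that C6-N2 has made at the transition state of the acetamido member, 49%, is smaller than that at the transition state of the isobutyl member, 55%. Set against the bond at C9, at the transition state of the isobutyl member, C6-N2 and H9-C9 are about equally far along, and H9-C9 and C6-N2 are about equally far along at the transition state of the acetamido member.

As for the position along the path, the transition state is central in both members. At the end of the step stand the two separated products, and the reaction energy in electronic energy between the separate, relaxed molecules of the two sides at ωB97M-V/def2-TZVP//B3LYP-D3(BJ)/def2-SVP in the gas phase for the isobutyl member, 6.4 kcal/mol, is lower than that for the acetamido member, 8.9 kcal/mol.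

A second pair of barriers comes from the calculation behind the geometries, and the barrier in electronic energy above the reactant at its lowest located minimum at B3LYP-D3(BJ)/def2-SVP in the gas phase for the acetamido member, 25.1 kcal/mol, is higher than that for the isobutyl member, 18.9 kcal/mol.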